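How high is the barrier when the substrate meets the fluorobenzyl bromide? The reaction as drawn is `[O-:4][C:2](=O)[C@@H]1[C@@H](OC(=N1)c1ccccc1)C.c1([CH2:7][Br:9])ccc(cc1)F>>c1c(ccc([CH2:7][O:4][C:2](=O)[C@H]2N=C(O[C@H]2C)c2ccccc2)c1)F.[Br-:9]`. The drawing shows an SN2 attack on an alkyl halide by a carboxylate.

The substrate contains a five-membered ring of three carbons, one oxygen and one nitrogen, with a methyl group on one carbon and a phenyl group on the carbon between oxygen and nitrogen. The ring carries the carboxylate group through C2, and O4 bears the formal negative charge. In the fluorobenzyl bromide, C7 is a methylene carbon between Br9 and a benzene ring that bears fluorine. One bond forms, O4-C7, and one breaks, C7-Br9. The main product has an ester group at C2, and bromide is the second product.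

Two questions concern the saddle point. How long are the two reacting bonds there, and how much bond order does each carry? The computed structure has lengths of 2.09 Å for O4-C7 and 2.44 Å for C7-Br9 in the transition structure. Set beside these lengths are a C7-Br9 distance of 1.99 Å in the path's first minimum and an O4-C7 distance of 1.43 Å in the path's last minimum.

Bond orders give a second view of the same structure. Here, bond orders (Wiberg) and charges are from GFN2-xTB. The computed values are a bond order of 0.27 for O4-C7 at the transition state and a bond order of 0.51 for C7-Br9. The neighbouring bond in the carboxylate group, C2-O4, carries a bond order of 1.40 for C2-O4.

Which partner gives up charge? In the calculation, the substrate has given up charge at the transition state, and the fluorobenzyl bromide has taken up charge at the saddle point.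

The height of the step remains. The energies and coordinates were taken from OrbMol v2, a neural network potential. Here, gas-phase electronic energy is meant, counted from the two partners' complex, where nothing else is named. For this pair of partners, the computation gives a barrier that comes to 11.1 kcal/mol. A single starting conformer underlies the barrier. The potential imitates ωB97M-V in def2-TZVPD.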